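`C[Si](C)(C)[N:3]=[N+:7]=[N-:6].COC[CH:9]=[CH2:4]`

Here is the one change: the group on C9. In `[CH2:4]=[CH:9]COC` that carbon carries a methoxymethyl group, and in `[CH2:4]=[CH:9]NC(C)=O` it carries an acetamido group, bonded through its nitrogen. Everything else stays put. The other alkene carbon, C4, is a methylene end in both, and the partner in both is the same azide, `C[Si](C)(C)[N:3]=[N+:7]=[N-:6]`, with trimethylsilyl on N3.

Where does the group sit relative to the reaction? Write out the methoxymethyl case and you can see it: `C[Si](C)(C)[N:3]=[N+:7]=[N-:6].COC[CH:9]=[CH2:4]>>COC[C@H:9]1[N:3]([Si](C)(C)C)[N:7]=[N:6][CH2:4]1`. Two bonds form, N3-C9 and N6-C4. C9-C4 drops to a single bond, and N3-N7 drops to a single bond as well. Read the new ring off the product: C9, N3, N7, N6, C4, a ring of five atoms. The group you changed sits directly on an atom that gains a bond.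

That is what the drawing gives you, and now you can put your questions. What does the change do to the barrier? Does it show at N3-C9, the bond on the substituted carbon, or at N6-C4, the bond at the methylene end? What happens to the charge on C9? And where does each reaction end?

Take the barrier. Keep one convention in mind: unless something else is named, an energy here is an electronic energy at ωB97M-V/def2-TZVP on geometries from B3LYP-D3(BJ)/def2-SVP in the gas phase, and a barrier is counted from the separated molecules. In the calculation, going from the methoxymethyl member to the acetamido member lowers the barrier in electronic energy above the separated molecules at ωB97M-V/def2-TZVP//B3LYP-D3(BJ)/def2-SVP in the gas phase by 1.4 kcal/mol, from 22.1 kcal/mol to 20.7 kcal/mol.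

Now look inside each transition state, and you need a second convention: by bond order is meant the Wiberg bond order in the IAO basis, by charge the IAO charge, at B3LYP-D3(BJ)/def2-SVP. Begin with the bond on the carbon you changed. How far has N3-C9 come in each member? Then go over to N6-C4. How far has that one come? And what charge does N3 carry? The two members are about the same in the share of its change in bond order that N3-C9 has made, the share of its change in bond order that N6-C4 has made and the charge on N3, all at the transition state.

What charge sits on C9 itself? The charge on C9 at the transition state of the acetamido member, 0.00 e, is more positive than that at the transition state of the methoxymethyl member, -0.11 e. Move on to the two atoms at the methylene end, C4 and N6. The methoxymethyl member shows -0.29 e on C4 at the transition state of the methoxymethyl member, along with -0.19 e on N6. The acetamido member shows -0.31 e on C4 at the transition state of the acetamido member, along with -0.21 e on N6.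

Where does each step end? Both reactions finish at the five-membered ring with silicon still on N3, `COC[C@@H]1CN=NN1[Si](C)(C)C` on one side and `CC(=O)N[C@@H]1CN=NN1[Si](C)(C)C` on the other. The reaction energy in electronic energy between the separate, relaxed molecules of the two sides at ωB97M-V/def2-TZVP//B3LYP-D3(BJ)/def2-SVP in the gas phase for the methoxymethyl member, -27.4 kcal/mol, is lower than that for the acetamido member, -25.4 kcal/mol.

One last look at the two barriers: the barrier in electronic energy above the separated molecules at B3LYP-D3(BJ)/def2-SVP in the gas phase for the methoxymethyl member, 16.5 kcal/mol, is higher than that for the acetamido member, 14.1 kcal/mol.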